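The forecaster thought of silicon at the very sight of the structures. I write the drawing down: `O=[N+]([O-])c1ccc([SiH2:4][CH2:1][C:9]#[N:2])cc1>>O=[N+]([O-])c1ccc([SiH2:4][N:2]=[C:9]=[CH2:1])cc1`. As drawn, from left to right, this step is a 1,3 shift of silicon from carbon to nitrogen in alpha-silyl nitriles.

I read it atom by atom. On the left, Si4 is bonded to C1, and C1 carries the cyano group through C9. On the right, Si4 is bonded to N2, and C1, C9 and N2 form a chain of two double bonds. C1 is now a methylene end, bonded to C9 and its two hydrogens. Si4-N2 forms. Si4-C1 breaks. C1-C9 is drawn single on the left and double on the right. C9-N2 is drawn triple on the left and double on the right. Silicon keeps its two hydrogens and its aryl ring on both sides. The nitro group stands para to silicon on that ring. That much I commit to.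

Now the forecaster's line of thought, one step at a time. The forecaster reasoned that silicon would readily expand its coordination. It pictured Si4 partly bonded to both C1 and N2 in a bridging arrangement. The forecaster thought the nitro group would draw electron density from silicon. Silicon should then accept the lone pair of the nitrile nitrogen more easily. That should lower the barrier somewhat. The forecaster expected a real cost all the same because a strong silicon-carbon bond would have to be largely broken. The forecaster assumed that product and reactant would lie close in stability. The transition state should therefore be central. The forecaster expected the silicon-carbon bond to be stretched well beyond its normal length. The silicon-nitrogen bond should be formed to a comparable extent. It guessed a figure for the barrier and for each of the two distances.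

Now I go to the calculation. I want the geometry before I touch any energy. The saddle point has a single imaginary frequency of 406i cm-1. The path has a single stage.

I start with the bond that breaks. The reactant carries Si4-C1 measuring 1.92 Å at the reactant end of the path. At the saddle point I find Si4-C1 measuring 2.39 Å at the transition state. The forecast of 2.25 Å for Si4-C1 was 0.14 Å too short, which counts as a hit.

Next, the bond that forms. The product carries Si4-N2 measuring 1.76 Å at the product end of the path. The saddle point itself has Si4-N2 measuring 2.21 Å at the transition state. The forecast of 2.05 Å for Si4-N2 was 0.16 Å too short.

I need a yardstick for the bonds now: by bond order is meant the Wiberg bond order in the IAO basis, by charge the IAO charge, at B3LYP-D3(BJ)/def2-SVP. How far have they come? The calculation shows a bond order of 0.26 for Si4-C1 at the transition state and a bond order of 0.25 for Si4-N2. On the cyano side I see a bond order of 1.30 for C1-C9 and a bond order of 2.34 for C9-N2. Si4-C1 has made 72% of its change in bond order. Si4-N2 has made 27% of its change in bond order. Si4-C1 is further along than Si4-N2 at the transition state. On average the two forming and breaking bonds stand at 50% of their change in bond order at the transition state. The blind forecast that the transition state would be central holds: the saddle point is central.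

I check the motion across the saddle as well. Si4-N2 makes up 50% of the stretching of the two forming and breaking bonds in the imaginary mode. Si4-C1 makes up 50% of the stretching of the two forming and breaking bonds in the imaginary mode.

Charges I take in pairs, each atom at both places. For silicon I note 0.81 e on Si4 at the reactant end of the path and 0.96 e on Si4 at the transition state. For carbon I note -0.55 e on C1 at the reactant end of the path and -0.54 e on C1 at the transition state. For nitrogen I note -0.24 e on N2 at the reactant end of the path and -0.35 e on N2 at the transition state.

Only now do I ask about energy. The setting, unless another is named: free energy (low modes after Grimme, 1 M), ωB97M-V/def2-TZVP//B3LYP-D3(BJ)/def2-SVP, the gas phase, with a barrier measured from the reactant at its lowest located minimum. Where does the product lie? The calculation gives an 8.6 kcal/mol reaction energy in free energy (low modes after Grimme, 1 M) between the reactant and the product, each at its lowest located minimum at ωB97M-V/def2-TZVP//B3LYP-D3(BJ)/def2-SVP in the gas phase. At this level the product lies further above the reactant than the forecaster assumed.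

What does a surrounding medium do to the climb? At B3LYP-D3(BJ)/def2-SVP, in electronic energy, the SMD (solvation model based on density) continuum model of toluene in place of the gas phase raises the barrier, counted from the reactant at its lowest located minimum, by 1.1 kcal/mol. At B3LYP-D3(BJ)/def2-SVP, in electronic energy, the SMD (solvation model based on density) continuum model of acetonitrile in place of the gas phase raises the barrier, counted from the reactant at its lowest located minimum, by 2.4 kcal/mol.

Last comes the barrier itself, level by level. With the saddle point and the minima on both sides kept as optimised at B3LYP-D3(BJ)/def2-SVP, the barrier in free energy (low modes after Grimme, 1 M) above the reactant at its lowest located minimum in the gas phase comes to 53.8 kcal/mol at B3LYP-D3(BJ)/def2-SVP, 49.1 kcal/mol at M06-2X/def2-TZVP, 52.1 kcal/mol at PBE0-D3(BJ)/def2-SVP, 55.9 kcal/mol at ωB97X-D/def2-SVP and 50.5 kcal/mol at ωB97M-V/def2-TZVP. The blind forecast of 32.0 kcal/mol for the barrier in free energy (low modes after Grimme, 1 M) above the reactant at its lowest located minimum at ωB97M-V/def2-TZVP//B3LYP-D3(BJ)/def2-SVP in the gas phase was 18.5 kcal/mol too low.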